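Student: Can you take me through this step, beginning with the structures?

Tutor: Start with the groups on and next to the reacting atoms, in the reaction as drawn: `N#C[C@@H:1]1[C:8](=O)[CH:3]=[C:6]1c1ccc([N+](=O)[O-])cc1>>N#C/[CH:1]=[C:6](/c1ccc([N+](=O)[O-])cc1)[CH:3]=[C:8]=O`. The step drawn here, read from left to right, is an electrocyclic ring opening of a cyclobutenone to a vinylketene. On the left stands a single four-membered carbon ring made of C1, C8, C3 and C6. C1 carries the cyano group and one hydrogen, and it is drawn as a stereocentre. C8 is the ring's carbonyl carbon, with its oxygen doubly bonded. C3 carries one hydrogen, and C6 carries a para-nitrophenyl group; these two atoms share the ring's double bond. Now compare the right side atom by atom. C8-C1 breaks, and that is the one connection lost, with no new pair of atoms joined. C6-C1 rises to a double bond. C8-C3 rises to a double bond. C3-C6 drops to a single bond. The product is one open chain of those same four carbons, with C1 at one end and C8 at the other. C8 now stands between two double bonds, one to C3 and one to its oxygen, and that makes the ketene end of the chain. The cyano group marks the other end. C1 has lost its stereocentre, and the C6-C1 double bond is drawn with a definite geometry: the cyano group stands on the same side as C3 and opposite the para-nitrophenyl group.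

In this class one molecule becomes another; geometries, harmonic frequencies and energies are all computed at B3LYP-D3(BJ)/def2-SVP in the gas phase; each reaction energy is the difference between the reactant and the product, each at its lowest located minimum: what the product side has, less what the reactant side has. This step's reaction energy is -6.4 kcal/mol in electronic energy and -7.3 kcal/mol with zero-point energy: a correction of -0.9 kcal/mol. The correction is a change in zero-point energy, the energy that every vibration keeps even at absolute zero: no molecule is gained or lost here, so the correction reflects stiffer or softer vibrations, not more or fewer of them. Over 14,077 computed steps of every class in which one molecule becomes another (up to 26 non-hydrogen atoms), 0.0 kcal/mol is the median correction, and from -0.9 kcal/mol to +1.8 kcal/mol lie four in five; a step of an unknown class can go by its electronic reaction energy alone, give or take 1.8 kcal/mol. In this class by itself 919 steps are counted: a median correction of -1.0 kcal/mol, with four in five from -1.3 kcal/mol to -0.6 kcal/mol; this step's own correction lies inside that range. For a further step of the class: take 1.0 kcal/mol off its electronic reaction energy to obtain the one with zero-point energy; margin 0.4 kcal/mol, that range's farthest reach from its median; the two margins come from how far the corrections scatter; the error of the level itself is in neither. This step by the coarser rule: -6.4 kcal/mol unchanged, against -7.3 kcal/mol from the calculation, a gap of 0.9 kcal/mol, inside that rule's margin of 1.8 kcal/mol. By the class's rule the estimate is -6.4 kcal/mol less 1.0 kcal/mol, or -7.4 kcal/mol: a gap of 0.1 kcal/mol to the computed -7.3 kcal/mol, inside that rule's margin of 0.4 kcal/mol; the nearer estimate is the class's.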